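In `C=CC[N:5]=[N+:1]=[N-:9].C[C:3]#[C:7]C(F)F>>C=CC[n:5]1[n:1][n:9][c:7](C(F)F)[c:3]1C`, the azide carries its allyl group on N5, while N1 and N9 bear no substituent. The alkyne carries a methyl group on C3 and a difluoromethyl group on C7. The step drawn here, read from left to right, is a 1,3-dipolar cycloaddition of an azide to an alkyne. N5-C3 and N9-C7 are the new bonds. The product ring has five atoms: N5, N1, N9, C7 and C3.

The forecaster reasoned that the methyl group on C3 would have to sit beside the allyl group on N5, and that this would raise the barrier above that of a terminal alkyne. It judged the difluoromethyl group to be a weak activator and the methyl group a mild deactivator. A further cost was expected from both substituents twisting in the bent alkyne. One would therefore expect a barrier somewhat above that of a simple alkyl azide with a terminal alkyne. For the energy of the whole step, the forecaster reasoned that trading one alkyne pi bond and the cumulated pi system of the azide for two new sigma bonds and a ring would release a great deal of energy. It expected the two adjacent substituents on the product ring to give back part of that energy.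

Energies are given in electronic energy at ωB97M-V/def2-TZVP//B3LYP-D3(BJ)/def2-SVP in the gas phase, unless something else is named, and a barrier is counted from the complex of the two partners. The calculation gives a 22.2 kcal/mol barrier in electronic energy above the complex of the two partners at ωB97M-V/def2-TZVP//B3LYP-D3(BJ)/def2-SVP in the gas phase. On the height of this barrier, the blind forecast of 28.0 kcal/mol for the barrier in electronic energy above the complex of the two partners at ωB97M-V/def2-TZVP//B3LYP-D3(BJ)/def2-SVP in the gas phase lies 5.8 kcal/mol over the calculated value.

Adding zero-point energy brings a 22.5 kcal/mol barrier in electronic energy with zero-point energy above the complex of the two partners at ωB97M-V/def2-TZVP//B3LYP-D3(BJ)/def2-SVP in the gas phase. The enthalpy of activation is the enthalpy difference between the saddle point and the complex, with zero-point and thermal energy added to each electronic energy. This kind of energy yields a 21.3 kcal/mol barrier in enthalpy above the complex of the two partners at ωB97M-V/def2-TZVP//B3LYP-D3(BJ)/def2-SVP in the gas phase. The harmonic treatment of free energy brings a 25.8 kcal/mol barrier in free energy (harmonic, 1 atm) above the complex of the two partners at ωB97M-V/def2-TZVP//B3LYP-D3(BJ)/def2-SVP in the gas phase. Changing the standard state gives a 25.8 kcal/mol barrier in free energy (harmonic, 1 M) above the complex of the two partners at ωB97M-V/def2-TZVP//B3LYP-D3(BJ)/def2-SVP in the gas phase. Treating the low modes separately yields a 24.3 kcal/mol barrier in free energy (low modes after Grimme, 1 atm) above the complex of the two partners at ωB97M-V/def2-TZVP//B3LYP-D3(BJ)/def2-SVP in the gas phase. With the standard state changed once again, the value is a 24.3 kcal/mol barrier in free energy (low modes after Grimme, 1 M) above the complex of the two partners at ωB97M-V/def2-TZVP//B3LYP-D3(BJ)/def2-SVP in the gas phase.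

The geometries can stay as they are while the method and basis set change: the barrier in electronic energy above the complex of the two partners in the gas phase, always with the saddle point and the minima on both sides as optimised at B3LYP-D3(BJ)/def2-SVP, comes to 19.1 kcal/mol at B3LYP-D3(BJ)/def2-SVP, 22.4 kcal/mol at ωB97X-D/6-311+G(d,p), 21.9 kcal/mol at ωB97X-D/def2-SVP, 24.0 kcal/mol at ωB97X-D/def2-TZVP and 22.2 kcal/mol at ωB97M-V/def2-TZVP. Taken pair by pair, set against B3LYP-D3(BJ)/def2-SVP, ωB97X-D/def2-SVP//B3LYP-D3(BJ)/def2-SVP raises the barrier, counted from the complex of the two partners, by 2.8 kcal/mol, both in electronic energy in the gas phase. In the next comparison, set against B3LYP-D3(BJ)/def2-SVP, ωB97X-D/6-311+G(d,p)//B3LYP-D3(BJ)/def2-SVP raises the barrier, counted from the complex of the two partners, by 3.3 kcal/mol, both in electronic energy in the gas phase. The third pair completes the series: set against B3LYP-D3(BJ)/def2-SVP, ωB97X-D/def2-TZVP//B3LYP-D3(BJ)/def2-SVP raises the barrier, counted from the complex of the two partners, by 4.9 kcal/mol, both in electronic energy in the gas phase.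

Solvent comes in at this stage: going from the gas phase to a conductor-like polarizable continuum model of acetonitrile at B3LYP-D3(BJ)/def2-SVP, in electronic energy, moves the barrier, counted from the complex of the two partners, by 0.0 kcal/mol, which counts as about the same, and going from the gas phase to the SMD (solvation model based on density) continuum model of acetonitrile at B3LYP-D3(BJ)/def2-SVP, in electronic energy, moves the barrier, counted from the complex of the two partners, by 0.2 kcal/mol, which counts as about the same. For the second solvent, going from the gas phase to a conductor-like polarizable continuum model of toluene at B3LYP-D3(BJ)/def2-SVP, in electronic energy, moves the barrier, counted from the complex of the two partners, by 0.1 kcal/mol, which counts as about the same, and going from the gas phase to the SMD (solvation model based on density) continuum model of toluene at B3LYP-D3(BJ)/def2-SVP, in electronic energy, moves the barrier, counted from the complex of the two partners, by 0.1 kcal/mol, which counts as about the same.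

The step ends with a reaction energy in electronic energy between the minima at the two ends of the path at ωB97M-V/def2-TZVP//B3LYP-D3(BJ)/def2-SVP in the gas phase that comes to -74.5 kcal/mol. The path also has a reaction energy in electronic energy between the minima at the two ends of the path at B3LYP-D3(BJ)/def2-SVP in the gas phase that comes to -71.7 kcal/mol. The blind forecast of -52.0 kcal/mol for the reaction energy in electronic energy between the minima at the two ends of the path at ωB97M-V/def2-TZVP//B3LYP-D3(BJ)/def2-SVP in the gas phase lies 22.5 kcal/mol over the calculated value.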